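The reaction `C/[N:2]=[CH:9]/[O:6][CH:1]=O>>C[N:2]([CH:9]=[O:6])[CH:1]=O` starts from a molecule with a methyl group on N2, a hydrogen on C9 and a hydrogen on C1. C1 also carries a doubly bonded oxygen and is held on O6. In `C/[N:2]=[CH:9]/[O:6][C:1](=O)C1CCCC1` a cyclopentyl group stands on C1 in place of that hydrogen, and everything else is drawn alike. C1 is joined to O6, O6 to C9 and C9 to N2, and this chain links the two ends of the migration. N2-C1 forms and O6-C1 breaks. C9-O6 rises to a double bond and C9-N2 drops to a single bond. The varied group therefore sits directly on the atom that gains one bond and loses another.

The forecaster reasoned that addition of the nitrogen to the carbonyl carbon would be the event that mattered. A hydrogen on C1 should leave that carbon as electrophilic as a carbonyl carbon can be. A cyclopentyl group was expected to donate electron density into the carbonyl and to stand in the path of the incoming nitrogen. The forecaster expected the compact transition state to amplify that second effect. The forecaster concluded that the hydrogen member would have the lower barrier by a gap like that between additions to the two kinds of carbonyl.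

What follows is electronic energy at ωB97M-V/def2-TZVP on geometries from B3LYP-D3(BJ)/def2-SVP in the gas phase wherever nothing else is named, with each barrier counted from the reactant at its lowest located minimum. The blind forecast that the hydrogen member would have the lower barrier does not hold: the barrier in electronic energy above the reactant at its lowest located minimum at ωB97M-V/def2-TZVP//B3LYP-D3(BJ)/def2-SVP in the gas phase for the cyclopentyl member, 21.1 kcal/mol, is lower than that for the hydrogen member, 23.8 kcal/mol. On the size of the gap, the blind forecast of 4.0 kcal/mol for the gap by which the hydrogen member would lie below the other, both barriers taken in electronic energy above the reactant at its lowest located minimum at ωB97M-V/def2-TZVP//B3LYP-D3(BJ)/def2-SVP in the gas phase, came out 6.7 kcal/mol too large. In the calculation, the barrier in electronic energy above the reactant at its lowest located minimum at ωB97M-V/def2-TZVP//B3LYP-D3(BJ)/def2-SVP in the gas phase of the cyclopentyl member lies 2.7 kcal/mol below that of the hydrogen member.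

The transition states come next, and bond orders are Wiberg bond orders in the IAO basis and charges are IAO charges, at B3LYP-D3(BJ)/def2-SVP. How far have N2-C1 and O6-C1 come there? The mean share of their change in bond order that the two forming and breaking bonds have made at the transition state of the hydrogen member, 46%, and that at the transition state of the cyclopentyl member, 46%, are about the same. On the position along the path, the transition state is central in both members. As for how evenly the two bonds change, the synchronicity at the transition state of the hydrogen member, 0.89, is larger than that at the transition state of the cyclopentyl member, 0.82.

The charges on the three atoms of the migration can then be set side by side. At the carbon that bears the varied group, the charge on C1 at the transition state of the hydrogen member, 0.37 e, is more negative than that at the transition state of the cyclopentyl member, 0.50 e. At the nitrogen that receives this carbon, the charge on N2 at the transition state of the cyclopentyl member, -0.29 e, is more negative than that at the transition state of the hydrogen member, -0.26 e. At the oxygen that releases it, the charge on O6 at the transition state of the hydrogen member, -0.41 e, is more positive than that at the transition state of the cyclopentyl member, -0.44 e.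

The step ends in `C[N:2]([CH:9]=[O:6])[CH:1]=O` for the hydrogen member and `C[N:2]([CH:9]=[O:6])[C:1](=O)C1CCCC1` for the cyclopentyl member, each with N2 bearing both C1 and C9. For these two ends, the reaction energy in electronic energy between the separate, relaxed molecules of the two sides at ωB97M-V/def2-TZVP//B3LYP-D3(BJ)/def2-SVP in the gas phase for the hydrogen member, -20.7 kcal/mol, is lower than that for the cyclopentyl member, -18.7 kcal/mol. For the level that supplied the geometries, the barrier in electronic energy above the reactant at its lowest located minimum at B3LYP-D3(BJ)/def2-SVP in the gas phase for the cyclopentyl member, 19.2 kcal/mol, is lower than that for the hydrogen member, 22.8 kcal/mol.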